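`C[O:5][C:4][CH2:9]c1cccc(C(F)(F)F)c1`

The drawing settles which groups stand at the reacting atoms: a methoxy group is attached to C4 through O5, and a phenyl ring with a trifluoromethyl group in the meta position is attached to C9. The step as drawn is `C[O:5][C:4][CH2:9]c1cccc(C(F)(F)F)c1>>C[O:5]/[CH:4]=[CH:9]/c1cccc(C(F)(F)F)c1`. As drawn, from left to right, this step is a 1,2-shift of hydrogen in a singlet carbene. On the left-hand side stands the carbene, in which C4 is the carbene carbon, drawn with two single bonds and no hydrogen. Its neighbour C9 is a methylene carbon, and H9 is one of the two hydrogens on that carbon. On the right-hand side stands an enol ether, with the former H9 now attached to C4 and one hydrogen remaining on C9. The new bond on the product side is H9-C4, and the bond that is gone is H9-C9. Between the two reacting carbons, C9-C4 rises to a double bond, which gives C4 four bonds in the product as drawn. The product is drawn as one stereoisomer, with the methoxy group and the aryl ring trans across that double bond. For both reaction energies the reactant side's energy is taken off the product side's: a difference between the reactant and the product, each at its lowest located minimum; the geometries, the harmonic frequencies and the energies all come from one level, B3LYP-D3(BJ)/def2-SVP in the gas phase; the class is one in which one molecule becomes another; 298.15 K, every species an ideal gas at 1 atm. This step's reaction energy: -55.2 kcal/mol in electronic energy, -51.8 kcal/mol in free energy; the correction is +3.4 kcal/mol. By itself the entropy term is +1.7 kcal/mol: no molecule is gained or lost, so little free motion is traded for vibration or back; the remaining +1.7 kcal/mol of the correction comes from zero-point energy and thermal enthalpy. Class aside, over 14,077 computed steps in which one molecule becomes another, none larger than 26 non-hydrogen atoms, 0.0 kcal/mol is the median correction, and from -1.7 kcal/mol to +2.8 kcal/mol lie four in five; where no class is known, nothing is added to the electronic reaction energy; keep a margin of 2.8 kcal/mol. For the 117 steps counted in this class alone the correction has a median of +1.7 kcal/mol and spans +0.3 kcal/mol to +2.8 kcal/mol in four cases of five; this step lies over that range. Knowing the class sharpens the estimate: add 1.7 kcal/mol to the electronic reaction energy of a further step to reach the one in free energy, margin 1.4 kcal/mol, as far as that range reaches from the median; both margins are on the correction between the two kinds of energy, neither on the level's own error. This step by the coarser rule: -55.2 kcal/mol unchanged, against -51.8 kcal/mol from the calculation, a gap of 3.4 kcal/mol, outside that rule's margin of 2.8 kcal/mol. By the class's rule the estimate is -55.2 kcal/mol plus 1.7 kcal/mol, or -53.5 kcal/mol: a gap of 1.7 kcal/mol to the computed -51.8 kcal/mol, outside that rule's margin of 1.4 kcal/mol; the nearer estimate is the class's.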